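Let us put the ring on the board: `C[C@@H:5]1[CH:8]=[C:1](C2OCCO2)[CH2:7][S:6]1(=O)=O`. It is a five-membered ring in which S6 carries its two oxygens and is bonded to C5 and to C7. C5 carries the methyl group and one hydrogen. C7 is a methylene end. C1 is bonded to C7, carries the dioxolane ring, and is double-bonded to C8, and C8 is bonded to C5. The two carbons on sulfur do not look alike: one holds a methyl group, the other holds hydrogens alone.

What has to happen? C5-S6 breaks and C7-S6 breaks, and the sulfur leaves as `O=S=O`. C5-C8 rises to a double bond, C1-C7 rises to a double bond, and C8-C1 drops to a single bond.

Now the fork. The bonds are the same on both paths, and each path goes by the name of the alkene it gives. The Z-alkene path is `C[C@@H:5]1[CH:8]=[C:1](C2OCCO2)[CH2:7][S:6]1(=O)=O>>C/[CH:5]=[CH:8]\[C:1](C1OCCO1)=[CH2:7].O=[S:6]=O`, and the E-alkene path is `C[C@H:5]1[CH:8]=[C:1](C2OCCO2)[CH2:7][S:6]1(=O)=O>>C/[CH:5]=[CH:8]/[C:1](C1OCCO1)=[CH2:7].O=[S:6]=O`. The two drawings of the reactant differ at C5, but they are mirror images, and either enantiomer can take either path. In the product, the methyl group and C1 stand on the same side of the C5-C8 double bond in the Z-alkene and on opposite sides in the E-alkene.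

We have three questions for the board. How far apart are the atoms of the two breaking bonds at each transition state? How high is each barrier? And does anything at the transition state go along with the barrier?

Start with the Z-alkene path, where the optimised structure at the transition state has 2.45 Å for C5-S6 and 2.26 Å for C7-S6 at the Z-alkene transition state. On the E-alkene path, the saddle point has 2.44 Å for C5-S6 and 2.18 Å for C7-S6 at the E-alkene transition state.

What do the two paths share? Here is one convention for the board: bond orders are Wiberg bond orders in the IAO basis, at B3LYP-D3(BJ)/def2-SVP. With that in place, the two paths are about the same in the C5-S6 distance, the mean share of their change in bond order that the two breaking bonds have made and the synchronicity, all at the transition state. The transition state is central in both paths.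

In what do they differ? C7-S6 at the Z-alkene transition state, 2.26 Å, is longer than that bond at the E-alkene transition state, 2.18 Å.

Now we come to the energies. For all of them, what follows is electronic energy at ωB97M-V/def2-TZVP on geometries from B3LYP-D3(BJ)/def2-SVP in the gas phase wherever nothing else is named, with each barrier counted from the reactant at its lowest located minimum. The calculation sets the two barriers side by side: going from the E-alkene path to the Z-alkene path raises the barrier in electronic energy above the reactant at its lowest located minimum at ωB97M-V/def2-TZVP//B3LYP-D3(BJ)/def2-SVP in the gas phase by 5.6 kcal/mol, from 31.2 kcal/mol to 36.8 kcal/mol. On the fork itself, the E-alkene path is favoured over the Z-alkene path, of the paths computed. We write a second pair beside these: the barrier in electronic energy above the reactant at its lowest located minimum at B3LYP-D3(BJ)/def2-SVP in the gas phase on the Z-alkene path, 21.0 kcal/mol, is higher than that on the E-alkene path, 17.0 kcal/mol.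

And the reaction energies? The reaction energy in electronic energy between the separate, relaxed molecules of the two sides at ωB97M-V/def2-TZVP//B3LYP-D3(BJ)/def2-SVP in the gas phase on the Z-alkene path, 22.5 kcal/mol, is higher than that on the E-alkene path, 18.8 kcal/mol.

Does the C7-S6 distance at the transition state go along with the barrier here?

In this pair the lower barrier in electronic energy above the reactant at its lowest located minimum at ωB97M-V/def2-TZVP//B3LYP-D3(BJ)/def2-SVP in the gas phase goes with the shorter C7-S6 distance at the transition state.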